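Start with what the drawing gives you, the groups at the reacting atoms: `COc1ccccc1[C:3](=[O:2])[Si:9](C)(C)C>>COc1ccccc1[C:3][O:2][Si:9](C)(C)C`. On the left, C3 is a carbonyl carbon, double-bonded to O2. Its two other bonds go to a benzene ring and to Si9. Si9 has four bonds: three to methyl groups and one to C3. The ring is a benzene ring of six carbon atoms. It has one further substituent, a methoxy group, and that group stands on the ring carbon next to the one bonded to C3. As drawn, from left to right, this step is a 1,2-shift of silicon from carbon to oxygen in an acylsilane.

What does the arrow ask of these atoms? Begin at silicon. The Si9-C3 bond breaks. Si9-O2 is a new bond. The C3-O2 bond drops to a single bond. How many molecules take part? One: the drawing has a single molecule on each side, no atom carries a formal charge, and the two sides are isomers. No hydrogen atom changes its place, and the ring, the methoxy group and the methyl groups keep the bonds they have.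

What is new in `COc1ccccc1[C:3][O:2][Si:9](C)(C)C`? The new silicon-oxygen bond is there, and O2 now bears C3 and Si9, each by a single bond. Si9 bears O2 and its three methyl groups. C3 now bears two groups, the benzene ring and O2, and it is drawn with two bonds and no hydrogen.

On geometries from B3LYP-D3(BJ)/def2-SVP throughout: electronic energies in the gas phase, with barriers from the reactant at its lowest located minimum. At B3LYP/def2-SVP this step's barrier is 35.9 kcal/mol, at B3LYP-D3(BJ)/def2-SVP 36.8 kcal/mol: a move by +0.9 kcal/mol. The 41 steps of its class computed alike show +1.4 kcal/mol in the median for that change, eight of ten between +0.5 kcal/mol and +2.1 kcal/mol: this step lies inside that span. For a next step of this class computed alike: add the class's median to the barrier at B3LYP/def2-SVP and allow for 0.9 kcal/mol: in eight of ten or more of these steps the sum lay that near the barrier at B3LYP-D3(BJ)/def2-SVP. For this step the sum is 37.3 kcal/mol and the barrier at B3LYP-D3(BJ)/def2-SVP 36.8 kcal/mol: 0.5 kcal/mol apart, within the allowance; without the median added the miss is 0.9 kcal/mol; this step is itself among the 41 steps counted.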